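In `C1C[N+:5]([O-:2])=[CH:4]C1.C[C:6](CO)=[CH2:8]>>C[C@@:6]1(CO)[C@@H:4]2CCC[N:5]2[O:2][CH2:8]1`, two bonds have to be made, C4-C6 and O2-C8; C4-N5 drops to a single bond and C6-C8 drops to a single bond. The step drawn here, read from left to right, is a 1,3-dipolar cycloaddition of a nitrone to an alkene. The nitrone `[O-:2][N+:5]1=[CH:4]CCC1` is a five-membered ring of N5, C4 and three methylene carbons. N5 bears O2 outside the ring, with the formal positive charge on N5 and the formal negative charge on O2, and C4 is a ring carbon with one hydrogen. The alkene `[CH2:8]=[C:6](C)CO` is an allylic alcohol: C8 is its terminal methylene carbon, with two hydrogens, and C6 bears a methyl group and a hydroxymethyl group. The product `C[C@:6]1(CO)[CH2:8][O:2][N:5]2CCC[C@H:4]21` is an uncharged bicycle of two five-membered rings that share the bond between C4 and N5. The new ring, an isoxazolidine, runs from C4 through C6, C8 and O2 to N5, with a nitrogen-oxygen single bond in it. In the product, C6 is bonded to C4, C8, the methyl carbon and the hydroxymethyl carbon, and C4 and C6 are both drawn as stereocentres. The comparison is of electronic energies in the gas phase; one set of geometries, optimised at B3LYP-D3(BJ)/def2-SVP, serves both levels; by reaction energy is meant the difference between the separate, relaxed molecules of the two sides. This step's reaction energy is -26.7 kcal/mol at M06-2X/def2-TZVP and -28.5 kcal/mol at ωB97M-V/def2-TZVP: a shift of -1.8 kcal/mol. Over 482 counted steps of this class, the shift has a median of -1.6 kcal/mol, eight of ten from -2.5 kcal/mol to -0.8 kcal/mol; among those counted, this step lies inside that span. For a further step in this class, take 1.6 kcal/mol off its reaction energy at M06-2X/def2-TZVP to estimate the one at ωB97M-V/def2-TZVP, with a margin of 0.9 kcal/mol, that span's farthest reach from its median; the margin tells how well the one level can stand in for the other in this class, not how accurate either is. On this step: -26.7 kcal/mol less 1.6 kcal/mol gives -28.3 kcal/mol; at ωB97M-V/def2-TZVP the calculation gives -28.5 kcal/mol, a gap of 0.2 kcal/mol, inside the margin.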